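The ring of atoms in which the bonds change is assembled from two molecules: `CC(=O)[CH:5]=[N+:7]=[N-:2].CCO[C:1](C)=[CH2:6]>>CCO[C@@:1]1(C)[N:2]=[N:7][C@H:5](C(C)=O)[CH2:6]1`.

The step drawn here, read from left to right, is a 1,3-dipolar cycloaddition of a diazo compound to an alkene.

Which atoms make up that ring? At the saddle point the reacting atoms form a ring of five: C5, N7, N2, C1 and C6, in that order around it, with C6 joined back to C5.

What does the diazo compound `CC(=O)[CH:5]=[N+:7]=[N-:2]` bring to it? Three atoms in a row. C5 carries one hydrogen and an acetyl group, whose carbonyl carbon is bonded directly to C5. N7, in the middle, bears the formal positive charge, and the terminal N2 bears the formal negative charge.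

What does the alkene `[CH2:6]=[C:1](C)OCC` bring? Two atoms. C1 carries a methyl group and an ethoxy group, attached through its oxygen, and C6 is a methylene end. Both substituents of the alkene stand on C1.

Which bonds form? Two. C5-C6 forms between the diazo carbon and the methylene end, and N2-C1 forms between the terminal nitrogen and the substituted alkene carbon.

What becomes of the bonds already there? C5-N7 drops to a single bond, and C6-C1 drops to a single bond. N7-N2 is drawn as a double bond on both sides of the arrow.

What is new in the product `CCO[C@:1]1(C)[CH2:6][C@@H:5](C(C)=O)[N:7]=[N:2]1`? It has a five-membered ring holding a nitrogen-nitrogen double bond, and it carries no formal charges. C1 is now a ring carbon bearing the methyl and ethoxy groups, C5 a ring carbon bearing the hydrogen and the acetyl group, and each is drawn as a stereocentre.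

B3LYP-D3(BJ)/def2-SVP, gas phase, for energies, geometries and harmonic frequencies alike; in this class two molecules meet at the saddle point, and both barriers count from the separated molecules. Zero-point energy is what a molecule's vibrations keep at absolute zero; a barrier takes in its change from starting point to saddle point. This reaction's barrier: 22.0 kcal/mol in electronic energy, 23.0 kcal/mol with zero-point energy; the correction is +1.0 kcal/mol. Four in five of 641 counted reactions of the class show a correction from +1.2 kcal/mol to +2.0 kcal/mol, median +1.6 kcal/mol. Adding 1.6 kcal/mol to the electronic barrier of each of these reactions gave the one with zero-point energy to within 0.4 kcal/mol in at least four cases in five: the margin to keep. 22.0 kcal/mol plus 1.6 kcal/mol makes 23.6 kcal/mol; computed: 23.0 kcal/mol; the gap, 0.6 kcal/mol, lies outside the margin.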